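`[cH:6]1[cH:10][cH:2][n:5][n:3][cH:1]1.CC(C)(C)/[CH:11]=[CH:9]/[N+](=O)[O-]>>CC(C)(C)[C@H:11]1[C@@H:2]2[CH:10]=[CH:6][C@@H:1]([N:3]=[N:5]2)[C@@H:9]1[N+](=O)[O-]`

`[cH:6]1[cH:10][cH:2][n:5][n:3][cH:1]1.CC(C)/[CH:11]=[CH:9]/[N+](=O)[O-]>>CC(C)[C@H:11]1[C@@H:2]2[CH:10]=[CH:6][C@@H:1]([N:3]=[N:5]2)[C@@H:9]1[N+](=O)[O-]`

One class holds both reactions shown: taken from left to right as drawn, either one is a Diels-Alder reaction of an azine with an alkene or allene.

The single change between the two structures is the group on C11: a tert-butyl group in the tert-butyl member, an isopropyl group in the isopropyl member. On the left-hand side of each reaction stand two molecules. One is the same in both members, a six-membered ring of four carbon atoms and two adjacent nitrogen atoms, in the ring order C1, N3, N5, C2, C10, C6. The other is an alkene, with C11 doubly bonded to C9 and a nitro group on C9. On the right-hand side stands one bicyclic molecule with C1 and C2 as its bridgeheads, joined by three bridges: N3 and N5, C6 and C10, C9 and C11. The right-hand side has two bonds that the left-hand side lacks: C2-C11 and C1-C9 form. C11-C9 drops to a single bond. Of the bonds in the six-membered ring on the left-hand side, C2-N5, N3-C1, C10-C2 and C6-C1 drop to single bonds, while N5-N3 and C6-C10 rise to double bonds. The changed group sits directly on C11 on each side, an atom whose bonds change. On the left-hand side C11 is one end of the alkene double bond; on the right-hand side it is a ring carbon bonded to C2 and C9.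

A difference of 1.0 kcal/mol or less is too close to call; above that, the lower reaction energy is the more negative or less positive one; the same structures, those optimised at B3LYP-D3(BJ)/def2-SVP, are used at both levels; neither the kind of energy nor the medium changes: each number is an electronic reaction energy in the gas phase; one definition serves both members: right-hand side less left-hand side, taken between the separate, relaxed molecules of the two sides. At B3LYP/def2-SVP, 5.2 kcal/mol is computed as the reaction energy of the tert-butyl member, 3.9 kcal/mol as that of the isopropyl member; the isopropyl member's reaction energy is the lower of the two, by 1.3 kcal/mol. At B3LYP-D3(BJ)/def2-SVP the reaction energy of the tert-butyl member is -7.3 kcal/mol and that of the isopropyl member -7.7 kcal/mol; with a difference of 0.4 kcal/mol no lower member is named. On paper, the isopropyl member's reaction forwards and the tert-butyl member's backwards add up to an exchange, whose energy is the isopropyl member's reaction energy less the tert-butyl member's. Putting B3LYP-D3(BJ)/def2-SVP in place of B3LYP/def2-SVP shifts the tert-butyl member's reaction energy by -12.5 kcal/mol and the isopropyl member's by -11.6 kcal/mol; that takes the difference from -1.3 kcal/mol to -0.4 kcal/mol: a change of 0.9 kcal/mol. In this class, where 319 pairs of 277 reactions are counted, one reaction energy shifts by 10.3 kcal/mol and a pair's difference by 1.0 kcal/mol (median sizes); in eight pairs out of ten the difference changes by 2.0 kcal/mol at most; of 261 pairs with a lower member at B3LYP/def2-SVP, that member is still the lower at B3LYP-D3(BJ)/def2-SVP in 209, the other one in 1, and the call is too close in 51; this pair is one of the pairs counted for the class. For one more pair from the class, no correction is applied: the difference at B3LYP/def2-SVP is taken over at B3LYP-D3(BJ)/def2-SVP, and eight times out of ten that misses by 2.0 kcal/mol or less; the ranking is kept in 209 of 261 ranked pairs; one reaction energy alone shifts by 10.3 kcal/mol in the median, at least double the 1.0 kcal/mol of a difference; the accuracy of either level is not what these counts test. This pair: a change of 0.9 kcal/mol in the difference, within the 2.0 kcal/mol that covers eight pairs in ten; the isopropyl member lies lower at B3LYP/def2-SVP, while at B3LYP-D3(BJ)/def2-SVP no lower member can be named.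

How often such an estimate holds was counted on some computed cases of the class; for further cases it may hold less often.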